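`[Pd:3](<-[P:2](c1ccccc1)(c1ccccc1)c1ccccc1)([C@H:5](C(OC)=O)[CH2:6]c1c(cc(OC[C@H]2NCC2)cn1)-c1cccnc1)[Br:1]`

The organic partner is an alkyl group held on Pd3 through C5, which also carries a methyl ester. Its neighbour C6 carries H6 and a pyridine ring, attached through the ring carbon beside the nitrogen. The next ring carbon of that pyridine bears another pyridine ring, and further round an oxygen leads through a methylene group to an azetidine ring, whose nitrogen carries a hydrogen. The step as drawn is `[Pd:3](<-[P:2](c1ccccc1)(c1ccccc1)c1ccccc1)([C@H:5](C(OC)=O)[CH2:6]c1c(cc(OC[C@H]2NCC2)cn1)-c1cccnc1)[Br:1]>>[PdH:3]<-1(<-[P:2](c2ccccc2)(c2ccccc2)c2ccccc2)(<-[CH:5](=[CH:6]1c1c(-c2cccnc2)cc(cn1)OC[C@H]1NCC1)C(OC)=O)[Br:1]`. Both energies and geometries are those of OrbMol v2, a neural network potential. Now read the metal. At the start Pd3 bears triphenylphosphine and bromide. The change drawn is a beta-hydride elimination at palladium. The atoms that move are few, and the walk follows them. In the drawing Pd3-H6 forms while C6-H6 breaks; C6 joins Pd3 as part of the bound alkene. The ester, both pyridine rings, the ether arm and the azetidine ring keep their bonds throughout. The stereocentre drawn at C5 is gone in the end drawing, while the one in the azetidine ring stays.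

Three questions remain open on the page. Is H6 already in contact with the metal at the start? At the start H6 and C6 are held by Pd3 in an agostic contact, which the drawing omits. How do the groups on Pd3 lie towards each other at the two ends of the step? On Pd3, C5 lies opposite P2 at the start and the former H6 opposite Br1 at the end; forms with the ligands rearranged were left out. Where do the ester and the pyridine ring end up around the new double bond of C5 and C6? The bound alkene ends with its two groups on opposite sides of the double bond.

Take the moving hydrogen first, along the three points of the path. C6-H6 is 1.23 Å in the starting form and 1.67 Å at the top of the barrier. Pd3-H6 moves from 1.54 Å at the top of the barrier to 1.52 Å in the final form. Then turn to the carbon pair and its hold on the metal. Pd3-C6 moves from 2.26 Å in the starting form to 2.25 Å at the top of the barrier. Pd3-C5 runs from 2.04 Å through 2.16 Å at the top of the barrier to 2.29 Å. In the starting form C5-C6 is 1.47 Å, at the top of the barrier 1.40 Å, in the final form 1.36 Å. The ligands that stay on the metal complete the picture of the shape. Pd3-P2 moves from 2.34 Å in the starting form to 2.29 Å at the top of the barrier and to 2.25 Å in the final form. In the starting form Pd3-Br1 is 2.44 Å, at the top of the barrier 2.49 Å, in the final form 2.53 Å.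

The energies finish the walk. OrbMol v2 was fitted to ωB97M-V/def2-TZVPD; a small network trained at that level on like steps corrected the electronic energies. What does the step cost, and where does it end? Counting starts at the first minimum, in gas-phase electronic energy. The way from the starting form to the top of the path crosses a 2.3 kcal/mol barrier. The barrier rests on one starting conformer. The end lies at 0.3 kcal/mol against the start, which counts as level. One barrier of the step, forward or back, is near the error of the method. Zero-point energy is missing from the electronic energies, and a hydrogen moves in this step.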